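How do I read this step from its structures, and how far does its barrier depend on the kind of calculation behind it?

Start with the groups drawn around the reacting atoms in `C[C:2](=[O:3])[SiH2:8]C1CCC1>>C[C:2][O:3][SiH2:8]C1CCC1`. The step drawn here, read from left to right, is a 1,2-shift of silicon from carbon to oxygen in an acylsilane.

In the reactant, C2 is a carbonyl carbon with three neighbours: a methyl group, O3 through a double bond, and Si8. O3 has C2 as its one neighbour. Si8 has four neighbours: C2, two hydrogens and a carbon of a ring. That ring is a cyclobutane, four carbon atoms in all, joined to the rest of the molecule through one of them and carrying no other substituent. Neither side of the drawing shows a formal charge.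

All the changes lie among C2, O3 and Si8. The methyl group stays on C2, and the ring and the two hydrogens stay on Si8. Si8-C2 breaks, Si8-O3 forms as the new bond, and C2-O3 drops to a single bond.

What is new in the product is the link from silicon to oxygen. O3 now bears two single bonds, one to C2 and one to Si8. Si8 has O3 in the place that C2 had. C2 is drawn with two neighbours, the methyl group and O3, which makes it a carbene carbon.

Electronic energies in the gas phase, barriers from the reactant at its lowest located minimum; both levels on geometries from B3LYP-D3(BJ)/def2-SVP. This step's barrier is 36.5 kcal/mol at B3LYP-D3(BJ)/def2-SVP and 29.3 kcal/mol at ωB97M-V/def2-TZVP: it moves by -7.2 kcal/mol. Of its class 77 steps are computed alike: for them that move has a median of -7.0 kcal/mol, and eight of ten lie between -7.7 kcal/mol and -6.7 kcal/mol: this step lies inside that span. In eight of ten or more of these steps the class's median, added to the barrier at B3LYP-D3(BJ)/def2-SVP, gave the barrier at ωB97M-V/def2-TZVP to within 0.7 kcal/mol: on a next step of the class computed alike allow for that much. For this step the sum is 29.5 kcal/mol and the barrier at ωB97M-V/def2-TZVP 29.3 kcal/mol: 0.2 kcal/mol apart, within the allowance; without the median added the miss is 7.2 kcal/mol; this step is one of the 77 steps counted.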